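`CCC=[C:9]=[O:7].CO[C:8](C)=[C:2]=O`

The bonds to be made and changed here carry the labels C8-C9, C2-O7, C8-C2 and C9-O7, and all four can be read off the reaction as drawn: `CCC=[C:9]=[O:7].CO[C:8](C)=[C:2]=O>>CC/C=[C:9]1/[O:7][C:2](=O)[C@:8]1(C)OC`. As drawn, from left to right, this step is a [2+2] cycloaddition of two ketenes to a 4-alkylidene beta-lactone (the diketene type). The left-hand molecule, `CCC=[C:9]=[O:7]`, is a ketene with an ethyl group and a hydrogen on its end carbon. Its central carbon is C9, which holds O7 by a double bond. The other molecule, `CO[C:8](C)=[C:2]=O`, is also a ketene. Its central carbon is C2, which carries an unlabelled oxygen, and its end carbon is C8, which bears a methyl group and a methoxy group. The labelled atoms therefore sit at different positions in the two ketenes: the ethyl ketene supplies its central carbon and its oxygen, and the methoxy ketene supplies its end carbon and its central carbon. C8-C9 forms between the end carbon of the methoxy ketene and the central carbon of the ethyl ketene. C2-O7 forms between the central carbon of the methoxy ketene and the oxygen of the ethyl ketene. C8-C2 drops to a single bond, and C9-O7 drops to a single bond. The product has a new four-membered ring made up of C8, C9, O7 and C2. In it, C9 bears an exocyclic double bond to the carbon with the ethyl group, C2 bears the carbonyl oxygen, O7 links C9 and C2, and C8 is a stereocentre bearing the methyl and methoxy groups. The geometries come from B3LYP-D3(BJ)/def2-SVP; the barriers, electronic energies in the gas phase, count from the separated molecules. This step's barrier reads 18.3 kcal/mol at M06-2X/def2-TZVP and 16.7 kcal/mol at ωB97M-V/def2-TZVP, a move by -1.6 kcal/mol. Of its class 266 steps are computed alike: for them that move has a median of -0.9 kcal/mol, and eight of ten lie between -1.8 kcal/mol and -0.3 kcal/mol: this step lies inside that span. Add the class's median to a barrier at M06-2X/def2-TZVP: in eight of ten or more of these steps the sum lay within 0.9 kcal/mol of the barrier at ωB97M-V/def2-TZVP; on a next step of the class allow for as much. Tried on this step: 17.4 kcal/mol expected, 16.7 kcal/mol found at ωB97M-V/def2-TZVP: off by 0.7 kcal/mol, inside the allowance.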